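Student: What happens, bond by bond, when the four-membered ring of this ketone opens, and where on the path does the transition state lie?

Tutor: Let us begin at the reactant end of the path, with the molecule as drawn: `O=[C:6]1[CH:4]=[CH:1][C@@H:2]1C1CCC1`. Take the labels one at a time. This molecule has two rings, each with four carbon atoms. The one with the labels is the reacting ring, and the other is a saturated ring attached to it. C6 bears the oxygen through a double bond, so C6 is a carbonyl carbon. C6 is bonded to C4 and to C2. C4 and C1 share the carbon-carbon double bond of the ring, and each of them carries one hydrogen. C2 is bonded to C1 and to C6, carries one hydrogen, and bears the saturated ring.

Now read the other side: `O=[C:6]=[CH:4]/[CH:1]=[CH:2]\C1CCC1`. Here an open chain runs from C6 through C4 and C1 to C2. C6 has double bonds to the oxygen and to C4, C1 and C2 are joined by a double bond, and the saturated ring stays on C2.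

When we speak of bonds along the way, the bond orders are of Wiberg's kind, in the IAO basis and the charges are IAO charges. The bond that breaks is C6-C2. C6-C4 rises to a double bond. C1-C2 rises to a double bond. C4-C1 drops to a single bond.

As drawn, from left to right, this step is an electrocyclic ring opening of a cyclobutenone to a vinylketene.

Along the path the bonds change in one stage.

Now for the numbers: unless the sentence names something else, read every energy as electronic energy at B3LYP-D3(BJ)/def2-SVP in the gas phase and every barrier as measured from the minimum at the reactant end of the path. The bond to watch is C6-C2, the one between the carbonyl carbon and the carbon bearing the saturated ring. Once 5% of the stretch of the path in which the bonds change lies behind, the electronic energy at B3LYP-D3(BJ)/def2-SVP in the gas phase has come to 7.8 kcal/mol above the minimum at the reactant end of the path; C6-C2 measures 1.68 Å (bond order 0.84).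

Where does the transition state for breaking C6-C2 lie? 57% of the stretch of the path in which the bonds change lies before the transition state. Seen from C6-C2, judged by how far the bond change has come at the transition state, 57% (under 40% early, over 60% late), the transition state is central; the per cent of the stretch says where it lies on the way, which is another measure.

How high is the transition state at which C6-C2 is breaking? In the calculation, the climb that breaks C6-C2 comes out as a barrier of 27.1 kcal/mol in electronic energy above the minimum at the reactant end of the path at B3LYP-D3(BJ)/def2-SVP in the gas phase. Beside it, for C6-C2 again, stands a barrier of 30.3 kcal/mol in electronic energy above the minimum at the reactant end of the path at ωB97M-V/def2-TZVP//B3LYP-D3(BJ)/def2-SVP in the gas phase.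

How long is C6-C2 at that transition state? Once 57% of the stretch of the path in which the bonds change lies behind, the electronic energy at B3LYP-D3(BJ)/def2-SVP in the gas phase has come to 27.1 kcal/mol above the minimum at the reactant end of the path; C6-C2 measures 2.10 Å (bond order 0.42).

The path goes on beyond the point at 57% of that stretch: the energy there is still 32.9 kcal/mol above the minimum at the product end of the path. The calculation gives a reaction energy of -5.8 kcal/mol in electronic energy between the minima at the two ends of the path at B3LYP-D3(BJ)/def2-SVP in the gas phase.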